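What comes to mind first on seeing `CCC[C@@H]1C[C@@H:2]2[CH:4]=[CH:5][C@H:1]1[N:9]=[N:3]2>>CCC[C@@H]1C[CH:2]=[CH:4][CH:5]=[CH:1]1.[N:3]#[N:9]`? The forecaster thought of a closed loop of electrons, with the nitrogen bridge leaving as dinitrogen. As drawn, from left to right, this step is a retro-Diels-Alder loss of dinitrogen from the bicyclic adduct of an azine and an alkene.

What can anyone read off the drawing before trusting any such thought? The carbon ring of the reactant has six members. N3 and N9 are joined by a double bond, and they bridge C2 and C1. C2-N3 and N9-C1 break. C2-C4 rises to a double bond, and so does C1-C5. C5-C4 drops to a single bond. The propyl group stands on the ring carbon next to C1, and no reacting atom carries it.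

What would such a step cost, and what would its saddle point look like? The forecaster reasoned that C4-C5 would make the step allowed and should lower its barrier. It reasoned that a loss of nitrogen of this kind should need only mild warming, and it judged the barrier from that. The forecaster expected a strongly exothermic step from the new triple bond and the conjugated diene. It concluded that the transition state should resemble the reactant. Both carbon-nitrogen bonds should then be stretched only moderately. The forecaster thought the propyl group might leave N9-C1 slightly longer than C2-N3.

Now the tests, one at a time. Is there a saddle point to speak of at all? The calculation locates one with a single imaginary frequency of 502i cm-1.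

How far have the atoms of the first breaking bond moved there? The optimised structures have C2-N3 measuring 1.52 Å at the reactant end of the path and C2-N3 measuring 1.83 Å at the transition state. The forecast of 2.05 Å for C2-N3 came out 0.22 Å too long.

And on the other side of the bridge? The second breaking bond shows N9-C1 measuring 1.52 Å at the reactant end of the path and N9-C1 measuring 1.82 Å at the transition state. The forecast of 2.08 Å for N9-C1 came out 0.26 Å too long.

Distances alone leave open how much bonding remains, so bond orders have to be asked for. Bond orders are Wiberg bond orders in the IAO basis and charges are IAO charges, at B3LYP-D3(BJ)/def2-SVP. The breaking bonds show a C2-N3 bond order of 0.58 at the transition state and an N9-C1 bond order of 0.59. The bridge carries an N3-N9 bond order of 2.32. The ring carries a C2-C4 bond order of 1.25, a C1-C5 bond order of 1.25 and a C5-C4 bond order of 1.59.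

What do these orders come to as progress? C2-N3 stands at 37% of its change in bond order, and N9-C1 stands at 36% of its change in bond order. On average the two breaking bonds stand at 36% of their change in bond order. Regarding the look of the saddle point, the blind forecast that the transition state would be early holds: this is an early transition state.

Does the path have any further structure? Along the path the bonds change in one stage, and along the path C2-N3 and N9-C1 change together. The calculation assigns a synchronicity of 0.99 at the transition state.

Does charge move on the way up? N3 carries a charge of -0.11 e on N3 at the reactant end of the path and a charge of -0.08 e on N3 at the transition state. C2 carries a charge of -0.05 e on C2 at the reactant end of the path and a charge of -0.07 e on C2 at the transition state.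

That leaves the energies, and a sceptic first asks what they are counted against. The setting, unless another is named: enthalpy, ωB97M-V/def2-TZVP//B3LYP-D3(BJ)/def2-SVP, the gas phase, with a barrier measured from the minimum at the reactant end of the path. Across the step the calculation arrives at a -40.1 kcal/mol reaction energy in enthalpy between the minima at the two ends of the path at ωB97M-V/def2-TZVP//B3LYP-D3(BJ)/def2-SVP in the gas phase.

Does a surrounding medium matter to the climb? At B3LYP-D3(BJ)/def2-SVP, in electronic energy, the SMD (solvation model based on density) continuum model of toluene in place of the gas phase raises the barrier, counted from the reactant at its lowest located minimum, by 1.2 kcal/mol. At B3LYP-D3(BJ)/def2-SVP, in electronic energy, the SMD (solvation model based on density) continuum model of acetonitrile in place of the gas phase raises the barrier, counted from the reactant at its lowest located minimum, by 2.4 kcal/mol.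

How high, then, is the barrier, and how much does it depend on the functional? The barrier in enthalpy above the minimum at the reactant end of the path in the gas phase, always with the saddle point and the minima on both sides as optimised at B3LYP-D3(BJ)/def2-SVP, comes to 5.1 kcal/mol at B3LYP-D3(BJ)/def2-SVP, 7.4 kcal/mol at M06-2X/def2-TZVP, 10.1 kcal/mol at ωB97X-D/def2-SVP, 8.8 kcal/mol at ωB97X-D/def2-TZVP and 8.5 kcal/mol at ωB97M-V/def2-TZVP. The blind forecast of 27.0 kcal/mol for the barrier in enthalpy above the minimum at the reactant end of the path at ωB97M-V/def2-TZVP//B3LYP-D3(BJ)/def2-SVP in the gas phase came out 18.5 kcal/mol too high.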